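Which bonds change in `O=[S@@:1]1[O:4][CH2:7][CH:2]=[CH:8][C@H:9]1C1CCC1>>O=[S:1]=[O:4].C1CC(/[CH:9]=[CH:8]\[CH:2]=[CH2:7])C1`, and how high is the barrier of this step? Two bonds have to break, C9-S1 and C7-O4, and no bond has to be made between atoms that were unbonded. As drawn, from left to right, this step is a retro-hetero-Diels-Alder loss of sulfur dioxide from a sultine to a diene. The reactant, `O=[S@@:1]1[O:4][CH2:7][CH:2]=[CH:8][C@H:9]1C1CCC1`, is a six-membered ring of S1, O4, C7, C2, C8 and C9. S1 is a stereocentre: it bears an exocyclic doubly bonded oxygen and is singly bonded to the ring oxygen O4 and to C9. C7 is a methylene carbon between O4 and C2. C2 and C8 carry one hydrogen each and share a double bond. C9 is a stereocentre that bears a hydrogen and a cyclobutyl group. With the two bonds gone, the ring comes apart into two molecules. One is `O=[S:1]=[O:4]`, where O4-S1 rises to a double bond and S1 bears two doubly bonded oxygens. The other is the diene `[CH2:7]=[CH:2]/[CH:8]=[CH:9]\C1CCC1`, where C9-C8 rises to a double bond, C2-C7 rises to a double bond, and C8-C2 drops to a single bond. The new double bond at C9 is drawn Z, with the cyclobutyl group on C9, and C7 is now a terminal methylene. In this class one molecule passes through the saddle point; level, geometries and harmonic frequencies: B3LYP-D3(BJ)/def2-SVP, gas phase; both barriers count from the reactant at its lowest located minimum. The transition state computed for this step is the endo one. At absolute zero the vibrations still hold energy, the zero-point energy; its change up to the saddle point corrects the electronic barrier. The electronic barrier of this step, 24.6 kcal/mol, becomes 22.9 kcal/mol with zero-point energy: the correction amounts to -1.7 kcal/mol. Four in five of 324 counted steps of the class show a correction from -1.9 kcal/mol to -1.5 kcal/mol, median -1.7 kcal/mol; this step's correction lies inside that range. The rule to carry over: electronic barrier less 1.7 kcal/mol gives the barrier with zero-point energy, within 0.2 kcal/mol for at least four in five counted steps. Checked on this step itself: 22.9 kcal/mol from the rule, 22.9 kcal/mol from the calculation, a distance of 0.0 kcal/mol, inside the margin.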